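Study notes, boron-to-carbon step. Reactant end of the path, the structure as drawn: `CC(C)(c1cccc(F)c1)[CH:3]=[O+:5][BH3-:1]`. Go through it atom by atom. B1 holds H1 and two further hydrogens, and it is bonded to O5. O5 is joined to C3 by a double bond. The drawing gives O5 a formal plus charge and B1 a formal minus charge, so the molecule as a whole is neutral. C3 carries one hydrogen of its own and a quaternary carbon; that carbon bears two methyl groups and a benzene ring with a fluorine in the meta position. None of that carbon's substituents carries a label, and none of them changes in the drawing.

The whole change as drawn is `CC(C)(c1cccc(F)c1)[CH:3]=[O+:5][BH3-:1]>>CC(C)(c1cccc(F)c1)[CH2:3][O:5][BH2:1]`. The step drawn here, read from left to right, is a hydride shift from boron to carbon in the Lewis adduct of a borane and a carbonyl compound. Reading across the arrow, H1 leaves B1 and ends up on C3, which now holds two hydrogens. H1-C3 forms and B1-H1 breaks. C3-O5 drops to a single bond. On the right the formal charges on O5 and B1 are gone, and B1 keeps its two other hydrogens. What the structures leave open goes to the calculation.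

Conventions for what comes: the level is B3LYP-D3(BJ)/def2-SVP in the gas phase and the energies are given in electronic energy, unless something else is named; a barrier is counted from the minimum at the reactant end of the path. Also, by bond order is meant the Wiberg bond order in the IAO basis.

Where on the path does the transition state lie? The transition state lies at 4% of the stretch of the path in which the bonds change. How far have the bonds H1-C3 and B1-H1 moved in bond order at that point? The two forming and breaking bonds have made 7% of their change in bond order at the transition state, on average: by that measure (under 40% early, over 60% late) it is early; where it lies on the way, in per cent of the stretch, is another measure. How high does the energy stand there? The climb comes out as a barrier in electronic energy above the minimum at the reactant end of the path at B3LYP-D3(BJ)/def2-SVP in the gas phase that comes to 15.1 kcal/mol. Beside it, the calculation also gives a barrier in electronic energy above the minimum at the reactant end of the path at ωB97M-V/def2-TZVP//B3LYP-D3(BJ)/def2-SVP in the gas phase that comes to 13.5 kcal/mol. The path runs in one stage.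

Take H1 with its two partners, C3 and B1: at 26% of the stretch of the path in which the bonds change the electronic energy at B3LYP-D3(BJ)/def2-SVP in the gas phase is 12.8 kcal/mol above the minimum at the reactant end of the path, with H1-C3 at 1.74 Å (bond order 0.22), B1-H1 at 1.29 Å (0.68). Same two bonds, H1-C3 and B1-H1, at the next stop: at 97% of that stretch the energy is -12.5 kcal/mol, with H1-C3 at 1.12 Å (bond order 0.88), B1-H1 at 1.99 Å (0.05). The point at 97% of that stretch is not the path's end: its energy stands 23.7 kcal/mol above the minimum at the product end of the path. Over the whole step, the calculation finds a reaction energy in electronic energy between the minima at the two ends of the path at B3LYP-D3(BJ)/def2-SVP in the gas phase that comes to -36.2 kcal/mol.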